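`C/[CH:1]=[N+:4](/C)[O-:5].N#C[C:2](C#N)=[CH2:8]`

Which bonds have to be made and broken, C1-C8 and O5-C2 among them, in `C/[CH:1]=[N+:4](/C)[O-:5].N#C[C:2](C#N)=[CH2:8]>>C[C@H:1]1[N:4](C)[O:5][C:2](C#N)(C#N)[CH2:8]1`? As drawn, from left to right, this step is a 1,3-dipolar cycloaddition of a nitrone to an alkene.

Two bonds form, C1-C8 and O5-C2. Each joins an end of one molecule to an end of the other. C1-N4 drops to a single bond, and C8-C2 drops to a single bond. N4-O5 is drawn as a single bond on both sides of the arrow.

What are the two molecules? `C/[CH:1]=[N+:4](/C)[O-:5]` is the nitrone. Its C1 carries a methyl group and one hydrogen and is double-bonded to N4. N4 carries a second methyl group and the formal positive charge, and O5, attached to N4 alone, carries the formal negative charge. The reacting ends of this three-atom unit are C1 and O5.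

`N#C[C:2](C#N)=[CH2:8]` is the alkene. Its C8 is a methylene end, and C2 bears two cyano groups.

Which end meets which? C1, the carbon with the methyl group, bonds to the methylene end C8. O5 bonds to C2, the carbon with the two cyano groups.

What is new in the product? It has a five-membered ring of C1, N4, O5, C2 and C8, and it carries no formal charges. C1 is a stereocentre, drawn with one configuration, and bears the methyl group, one hydrogen, N4 and C8. C2 bears O5, C8 and both cyano groups.

What shape do the reacting atoms take at the saddle point? They form a ring of five atoms.

Counted from the complex of the two partners: electronic energies, gas phase, geometries from B3LYP-D3(BJ)/def2-SVP throughout. A complex of the two molecules lies 9.0 kcal/mol below them at B3LYP-D3(BJ)/def2-SVP, and the saddle point 0.8 kcal/mol below them: counted from the separated molecules the barrier would be negative, so the barriers here count from the complex. The depth of the complex is no sharp number here: in a double-zeta basis close partners borrow each other's basis functions, and that lowers both the complex and the transition state by a few kcal/mol against the separated molecules.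

+2.9 kcal/mol: by so much this step's barrier moves from B3LYP-D3(BJ)/def2-SVP, 8.2 kcal/mol, to B3LYP-D3(BJ)/def2-TZVP, 11.1 kcal/mol. That move has a median of +2.5 kcal/mol in its class (386 steps computed alike) and runs from +1.7 kcal/mol to +3.1 kcal/mol in eight of ten: this step lies inside that span. A next step of this class computed alike: its barrier at B3LYP-D3(BJ)/def2-SVP plus the class's median, give or take 0.8 kcal/mol, is what to expect at B3LYP-D3(BJ)/def2-TZVP: it held in eight of ten or more of these steps. For this step too the sum came within the allowance: 10.7 kcal/mol, 0.4 kcal/mol from its barrier at B3LYP-D3(BJ)/def2-TZVP; without the median added the miss is 2.9 kcal/mol; this step is itself among the 386 steps counted.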